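`Cl[C:3]#[N+:9][O-:4].C[C:7](C1CC1)=[S:6]`

Five atoms, C3, N9, O4, C7 and S6, make up the ring in which the bonds change, and the step that closes it is drawn as `Cl[C:3]#[N+:9][O-:4].C[C:7](C1CC1)=[S:6]>>C[C@:7]1(C2CC2)[O:4][N:9]=[C:3](Cl)[S:6]1`. On the left, C3 bears a chlorine atom and a triple bond to N9, and N9, with a formal positive charge, holds O4, with a formal negative charge. On the right, C7 bears a methyl group and a three-membered carbon ring and is double-bonded to S6. Two bonds form, C3-S6 and O4-C7, while C3-N9 drops to a double bond and S6-C7 drops to a single bond. The step drawn here, read from left to right, is a 1,3-dipolar cycloaddition of a nitrile oxide to a thiocarbonyl group.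

A sceptic stops at the word barrier. One saddle point lies between these structures, yet two things have to be known before anyone quotes a height for it. What kind of energy is being compared? And from which starting point is it counted?

Everything below starts from the setting, unless another is named: electronic energy, ωB97M-V/def2-TZVP//B3LYP-D3(BJ)/def2-SVP, the gas phase, with a barrier measured from the separated molecules. The calculation finds a 2.7 kcal/mol barrier above the separated molecules, in electronic energy at ωB97M-V/def2-TZVP//B3LYP-D3(BJ)/def2-SVP in the gas phase. What happens once the vibrations of the molecules enter? The zero-point term leads to a 3.3 kcal/mol barrier above the separated molecules, in electronic energy with zero-point energy at ωB97M-V/def2-TZVP//B3LYP-D3(BJ)/def2-SVP in the gas phase. Next comes the enthalpy, and the step has a 2.6 kcal/mol barrier above the separated molecules, in enthalpy at ωB97M-V/def2-TZVP//B3LYP-D3(BJ)/def2-SVP in the gas phase.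

Is free energy a different matter? The free energy of activation is the difference in Gibbs free energy between the saddle point and the starting state, at a stated temperature and standard state. For this step the result is a 16.3 kcal/mol barrier above the separated molecules, in free energy (harmonic, 1 atm) at ωB97M-V/def2-TZVP//B3LYP-D3(BJ)/def2-SVP in the gas phase. How much hangs on the treatment of the low modes? The alternative treatment gives a 15.6 kcal/mol barrier above the separated molecules, in free energy (low modes after Grimme, 1 atm) at ωB97M-V/def2-TZVP//B3LYP-D3(BJ)/def2-SVP in the gas phase. And how much hangs on the standard state? The harmonic route gives a 14.4 kcal/mol barrier above the separated molecules, in free energy (harmonic, 1 M) at ωB97M-V/def2-TZVP//B3LYP-D3(BJ)/def2-SVP in the gas phase. The other route gives a 13.7 kcal/mol barrier above the separated molecules, in free energy (low modes after Grimme, 1 M) at ωB97M-V/def2-TZVP//B3LYP-D3(BJ)/def2-SVP in the gas phase.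

That leaves the second question. So far the zero has been the separated molecules. What is the height from the reactant end of the path? The calculation shows an 8.6 kcal/mol barrier above the complex of the two partners, in electronic energy at ωB97M-V/def2-TZVP//B3LYP-D3(BJ)/def2-SVP in the gas phase. In free energy the same count comes to a 10.1 kcal/mol barrier above the complex of the two partners, in free energy (harmonic, 1 atm) at ωB97M-V/def2-TZVP//B3LYP-D3(BJ)/def2-SVP in the gas phase. How far apart do the two zeros lie? Counted from the complex of the two partners the barrier in electronic energy at B3LYP-D3(BJ)/def2-SVP in the gas phase is 8.0 kcal/mol higher than counted from the separated molecules. Keep basis-set superposition in mind: with a double-zeta basis, partners that sit close use each other's basis functions, so the complex and the saddle point both come out a few kcal/mol too low relative to the separated molecules.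

Where does the step lead? The path ends with a reaction energy that comes to -47.8 kcal/mol between the minima at the two ends of the path, in electronic energy at ωB97M-V/def2-TZVP//B3LYP-D3(BJ)/def2-SVP in the gas phase. It also carries a reaction energy that comes to -37.2 kcal/mol between the minima at the two ends of the path, in electronic energy at B3LYP-D3(BJ)/def2-SVP in the gas phase.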